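`C[CH:3](C[C:5](N)=[O:8])[N:9]=O>>C[CH:3]1C[C:5]1(N)[O:8][N:9]=O` Of the bonds that form or break in this drawing, does the bond between the methyl-bearing carbon and the nitroso nitrogen come furthest in bond order by the transition state?

The starting material `C[CH:3](C[C:5](N)=[O:8])[N:9]=O` is a primary amide with a nitroso group two carbons away from the carbonyl carbon. The product `C[CH:3]1C[C:5]1(N)[O:8][N:9]=O` is a cyclopropane that holds the amino group and a nitrite ester on one ring carbon. C3-C5 forms, N9-O8 forms and C3-N9 breaks.

Bond by bond, the Wiberg order (IAO basis, at B3LYP-D3(BJ)/def2-SVP) at the reactant end of the path, then at the transition state, then at the product end: C3-C5 0.00, 0.60, 0.94; N9-O8 0.01, 0.49, 1.04; C3-N9 0.97, 0.19, 0.00; C5-O8 1.71, 1.18, 0.88. C3-N9 ties the nitroso group to the carbon that also holds the methyl group, and N9-O8 is the link from that nitrogen to the former carbonyl oxygen; in the calculation, at the transition state C3-N9, which breaks, has gone through 81% of its change in bond order, the most among the bonds that form or break, and N9-O8, which forms, through 47%, the least. C3-C5 is the bond that closes the cyclopropane ring, from the methyl-bearing carbon to the amide carbon. C3-C5 makes up 71% of the stretching of the three forming and breaking bonds in the transition state's imaginary mode (322i cm-1): the largest share.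

Atom by atom, the IAO charge, at B3LYP-D3(BJ)/def2-SVP, in e at the reactant end of the path, the transition state, the product end: C3 -0.03, -0.13, -0.12; N9 0.09, 0.21, 0.23; O8 -0.49, -0.47, -0.29; C5 0.43, 0.35, 0.28. N9 is the nitroso nitrogen, double bonded to its own oxygen on both sides of the drawing, and among the labelled atoms N9 has become more positive by 0.12 e on the way to the transition state, more than any other. Taken together, the labelled atoms bear more charge, whatever its sign, at the transition state than at either end of the path. Reactant end of the path, transition state, product end: in that order, the sum of the Wiberg orders of the changing bonds that end at one atom: N9 (N9-O8 and C3-N9): 0.98, 0.68, 1.04, the transition state's the lowest of the three.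

For the passage of the nitroso group from carbon to oxygen through the ring of four reacting atoms, the computed path has a barrier of 69.9 kcal/mol in electronic energy above the minimum at the reactant end of the path at ωB97M-V/def2-TZVP//B3LYP-D3(BJ)/def2-SVP in the gas phase.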